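`C[C:8]#[C:3]C.C1CC1O[BH:9]OC1CC1>>C/[C:8](=[CH:3]\C)[B:9](OC1CC1)OC1CC1`

`C[C:8]#[C:3]C.c1coc(O[BH:9]Oc2ccco2)c1>>C/[C:8](=[CH:3]\C)[B:9](Oc1ccco1)Oc1ccco1`

Read from left to right, both reactions drawn here are of one class: each is a hydroboration of an alkyne by a free monomeric borane, boron and hydrogen adding to one side over four centres.

Between the two structures one thing changes: the group on the borane's oxygens, which is cyclopropyl in the cyclopropyl member and 2-furyl in the 2-furyl member. The alkyne is the same in both: a chain of four carbons, with the triple bond between C8 and C3 in the middle and a methyl group on each of those two carbons. In the borane, boron B9 carries hydrogen H9 and two oxygens, and both oxygens carry the changed group. In the cyclopropyl member that group is a three-membered carbon ring, bonded to oxygen through one ring carbon. In the 2-furyl member it is a five-membered furan ring of four carbons and one oxygen, bonded to the borane's oxygen through the ring carbon next to the ring oxygen. The group stands on no reacting atom but on a neighbour of one: an oxygen lies between it and B9.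

In both members C8-B9 forms, C3-H9 forms and B9-H9 breaks. C8-C3 is a triple bond in the alkyne and a double bond in the product. Each product is an alkene: C8 carries a methyl group and B9, and C3 carries a methyl group and the former H9, with the two methyl groups drawn on one side of the double bond and B9 and H9 on the other. B9 keeps both oxygens, and each oxygen keeps its group.

The kind of energy and the medium stay the same throughout: electronic energy, in the gas phase; no structure is optimised anew for either level: the geometries are those of B3LYP-D3(BJ)/def2-SVP; a barrier means, for both members, the height above the separated molecules; a gap is called only where it is larger than 1.0 kcal/mol.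

The cyclopropyl member's barrier stands at 30.2 kcal/mol and the 2-furyl member's at 21.4 kcal/mol at M06-2X/def2-TZVP; the gap is 8.8 kcal/mol, and the lower barrier is the 2-furyl member's.

The barriers at ωB97M-V/def2-TZVP are 28.6 kcal/mol for the cyclopropyl member and 19.1 kcal/mol for the 2-furyl member: the 2-furyl member has the lower barrier, by 9.5 kcal/mol.

The cyclopropyl member's barrier moves by -1.6 kcal/mol from M06-2X/def2-TZVP to ωB97M-V/def2-TZVP, the 2-furyl member's by -2.3 kcal/mol; the 2-furyl member's barrier less the cyclopropyl member's makes a gap of -8.8 kcal/mol before the change and of -9.5 kcal/mol after, a move of 0.7 kcal/mol.

Taking the counted pairs of the class together, 44 pairs of 38 reactions, 0.3 kcal/mol is the median size of a barrier's move and 0.2 kcal/mol that of a gap's; eight of ten gaps move by 0.4 kcal/mol or less; the order that is called at M06-2X/def2-TZVP, in 26 pairs, stands at ωB97M-V/def2-TZVP in 23, is turned round in none and is too close to call in 3; this pair is one of those counted.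

For a further pair of this class, carry the gap over from M06-2X/def2-TZVP to ωB97M-V/def2-TZVP unchanged and allow 0.4 kcal/mol, which covers eight cases of ten; a barrier by itself moves by 0.3 kcal/mol in the median, more than a gap (0.2 kcal/mol) but less than twice as far; these numbers leave aside how near either level comes to the truth.

With 0.7 kcal/mol, the move of this pair's gap lies beyond the allowance of 0.4 kcal/mol; the 2-furyl member has the lower barrier at M06-2X/def2-TZVP and at ωB97M-V/def2-TZVP alike: the order holds.

How often such an estimate holds was counted on some computed cases of the class; for further cases it may hold less often.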